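Acetyl member: `[cH:5]1[cH:1][n:8][n:9][cH:11][n:10]1.CC(=O)[C:2](C)=[CH2:4]>>CC(=O)[C@:2]1(C)[C@@H:11]2[N:9]=[N:8][C@@H:1]([CH:5]=[N:10]2)[CH2:4]1`

Isopropyl member: `[cH:5]1[cH:1][n:8][n:9][cH:11][n:10]1.CC(C)[C:2](C)=[CH2:4]>>CC(C)[C@@:2]1(C)[C@H:11]2[N:9]=[N:8][C@H:1]([CH:5]=[N:10]2)[CH2:4]1`

The two reactions shown share their class: either one, taken from left to right as drawn, is a Diels-Alder reaction of an azine with an alkene or allene.

Same in both members: the left-hand side is the six-membered ring C5, C1, N8, N9, C11, N10, with nitrogen at N8, N9 and N10, plus an alkene whose methylene end C4 is double-bonded to C2, and C2 also bears a methyl group. The right-hand side is one bicyclic molecule. Two bonds form, C1-C4 and C11-C2, and C1 and C11 become bridgeheads, linked through N8 and N9, through C5 and N10, and through C4 and C2. The double bond C4-C2 drops to a single bond. Inside the old ring, N8-N9 rises to a double bond and C5-N10 rises to a double bond, while C1-N8, N9-C11, C5-C1 and C11-N10 each drop to a single bond. Now the one change: the acetyl member has an acetyl group on C2, and the isopropyl member has an isopropyl group there. On both sides of each reaction the group sits directly on an atom whose bonds change: on the left on the alkene carbon C2, on the right on the ring carbon C2, bonded to C4 and C11.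

The four numbers rest on the structures optimised in the gas phase; either member's reaction energy is a difference between the separate, relaxed molecules of the two sides: right-hand side less left-hand side; the reaction energies compared are electronic ones, from the single level B3LYP-D3(BJ)/def2-SVP; a difference of 1.0 kcal/mol or less is too close to call; above that, the lower reaction energy is the more negative or less positive one.

In the gas phase the acetyl member shows a reaction energy of -12.2 kcal/mol, the isopropyl member one of -13.1 kcal/mol, 0.9 kcal/mol from each other: no lower member is named.

In a conductor-like polarizable continuum model of toluene, -11.2 kcal/mol is computed as the reaction energy of the acetyl member, -12.5 kcal/mol as that of the isopropyl member, so that the isopropyl member lies 1.3 kcal/mol lower.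

Run the isopropyl member's reaction forwards and the acetyl member's backwards, on paper: the energy of that exchange is the isopropyl member's reaction energy less the acetyl member's.

The acetyl member's reaction energy shifts by +1.0 kcal/mol between the gas phase and the conductor-like model of toluene; the isopropyl member's shifts by +0.6 kcal/mol; the difference between the two changes by 0.4 kcal/mol, from -0.9 kcal/mol to -1.3 kcal/mol.

Within the class (319 counted pairs from 277 reactions), this change of medium shifts a reaction energy by 0.9 kcal/mol and the difference within a pair by 0.4 kcal/mol, median sizes; in eight pairs out of ten the difference changes by at most 0.7 kcal/mol; a lower member can be named in the gas phase in 233 pairs: in the conductor-like model of toluene the same member is lower in 217, the other in none, and the call is too close in 16; this pair was itself counted for the class.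

In the case of one more pair from this class, carry the difference in the gas phase over unchanged; eight times out of ten the difference in the conductor-like model of toluene lies within 0.7 kcal/mol of that; in 217 of the 233 ranked pairs the lower member stays the same; a difference changes by 0.4 kcal/mol in the median, a reaction energy on its own shifts by 0.9 kcal/mol: at least twice as much; whether the continuum model is right in itself, these counts do not say.

This pair: a change of 0.4 kcal/mol in the difference, within the 0.7 kcal/mol that covers eight pairs in ten; in the gas phase no lower member can be named, while in the conductor-like model of toluene the isopropyl member lies lower.

How often such an estimate holds was counted on some computed cases of the class; for further cases it may hold less often.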